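`C[C:4]1(O)[NH:2][C:8](=O)N[NH:5]1`

A methyl group and a hydroxyl group sit on C4 and a carbonyl oxygen sits on C8 in the step `C[C:4]1(O)[NH:2][C:8](=O)N[NH:5]1>>[H]/[N:2]=[C:4](/C)O.O=[C:8]1N[NH:5]1`. The class of this step gathers steps that start from one molecule, drawn from a public data set and recomputed alike, in each of which, as here, a carbon-nitrogen bond forms, two carbon-nitrogen bonds break and a carbon-nitrogen single bond becomes a double bond. For the class it counts which bonds change and which of them share an atom, nothing else in the molecule; no member has more than 10 non-hydrogen atoms. The reactant is one five-membered ring that runs C4, N2, C8, a further unlabelled nitrogen, N5 and back to C4, and each of its three ring nitrogens bears a hydrogen. C4 holds two ring nitrogens, N2 and N5, besides its methyl and hydroxyl groups. C8 holds two ring nitrogens as well, N2 and the unlabelled one, besides its carbonyl oxygen. N5 is bonded directly to the unlabelled nitrogen, so the ring contains a nitrogen-nitrogen bond. The ring comes apart into two molecules. N2-C8 breaks and C4-N5 breaks. N5-C8 forms, a bond between two atoms already linked through the unlabelled nitrogen. C4-N2 rises to a double bond. One product, `[H]/[N:2]=[C:4](/C)O`, has that new double bond, with the methyl and hydroxyl groups on C4 and one hydrogen on N2. The other product, `O=[C:8]1N[NH:5]1`, is a new three-membered ring of C8, N5 and the unlabelled nitrogen, with the carbonyl oxygen on C8. At the saddle point the reacting atoms C4, N2, C8 and N5 form a ring of four atoms. The geometries come from B3LYP-D3(BJ)/def2-SVP; the barriers, electronic energies in the gas phase, count from the minimum at the reactant end of the path. This step's barrier reads 86.3 kcal/mol at M06-2X/def2-TZVP and 86.5 kcal/mol at ωB97M-V/def2-TZVP, a move by +0.2 kcal/mol. Among the 162 steps of its class computed alike the median move is -1.2 kcal/mol; between -1.9 kcal/mol and -0.5 kcal/mol lie eight of ten: this step lies over the upper end of that span. In eight of ten or more of these steps the class's median, added to the barrier at M06-2X/def2-TZVP, gave the barrier at ωB97M-V/def2-TZVP to within 0.7 kcal/mol: on a next step of the class computed alike allow for that much. With nothing added this step's barriers at M06-2X/def2-TZVP and at ωB97M-V/def2-TZVP lie 0.2 kcal/mol apart; with the median added the sum reads 85.1 kcal/mol and misses by 1.4 kcal/mol: outside the allowance; on this step the median added makes the miss larger, not smaller. This step is one of the 162 steps counted.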